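Notes to self on this one. Drawn structures: `c1ccc(OCCC2(CC[C:3]#[CH:1])N=N2)cc1.Fc1ccc(C[N:5]=[N+:2]=[N-:4])cc1>>Fc1ccc(C[n:5]2[cH:1][c:3](CCC3(CCOc4ccccc4)N=N3)[n:4][n:2]2)cc1`. Read left to right, the step is a cycloaddition of an azide to a terminal alkyne that gives the 1,4-triazole.

The substrate has a terminal alkyne at one end of its chain: C1 bears the hydrogen and C3 bears the chain. Two methylene groups link C3 to the carbon of a three-membered ring with two doubly bonded nitrogens. That ring carbon also carries a two-carbon tether to a phenoxy group. In the fluorobenzyl azide, N5 is bonded to the benzylic methylene, N2 is the central nitrogen and N4 is the terminal one. C1-N5 and C3-N4 are the two bonds that form, and the product holds a new five-membered triazole ring.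

The forecaster had the structures, the bonds that change, the method and what was asked, and no number. The forecaster reasoned that neither partner would be activated. It argued that the alkyne would carry only a simple alkyl chain and that a methylene group would insulate the fluorinated ring from the azide. The forecaster judged that the three-membered ring and the phenoxy group would lie too far off to act on the reacting atoms electronically. The barrier should then be that of an unactivated azide and alkyne, mainly the price of bending both partners out of their linear shapes. The forecaster reasoned that the flexible partners and their two aromatic rings would gain some attraction from contact. It expected only part of that contact to remain at the transition state, which would put the barrier slightly above the value from separated partners. The forecaster expected the large energy release to leave both forming bonds long at the saddle point. It reasoned that C1 would be open and that N5 would be the more nucleophilic end of the azide, so C1-N5 should be the more advanced bond. The alkyl chain on C3 should get in the way and slow bonding at that carbon, so C3-N4 should be the less advanced one.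

Now the calculation. Both geometries and energies were produced by the neural network potential OrbMol v2. The potential imitates ωB97M-V/def2-TZVPD. A small network trained on related steps at the potential's target DFT level corrected both geometries and energies. Barriers count from the complex of both partners, in gas-phase electronic energy.

The reaction as drawn comes with a -73.0 kcal/mol reaction energy from start to end of the path. Then the height: the transition state comes with an activation barrier of 22.0 kcal/mol. The blind guess of 23.0 kcal/mol for the barrier proved 1.0 kcal/mol too high. Just one starting arrangement and conformer of the partners was followed.

Next, the bonds. GFN2-xTB supplied both the charges and the Wiberg bond orders. The two new contacts show a bond order of 0.25 for C1-N5 in the transition structure and a bond order of 0.25 for C3-N4. Inside the partners the saddle point has a bond order of 2.59 for C1-C3, a bond order of 1.47 for N5-N2 and a bond order of 2.08 for N2-N4.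

For the distances, the product gives the reference: a C1-N5 distance of 1.35 Å at the product end of the path and a C3-N4 distance of 1.36 Å at the product end of the path. The computed saddle point has a C1-N5 separation of 2.13 Å. The forecast of 2.12 Å for C1-N5 turned out 0.01 Å too short. The other new contact sits at a C3-N4 distance of 2.17 Å at the transition state. The guess of 2.27 Å for C3-N4 lay 0.10 Å too long.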